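In `O=[C:1](O)[C:5](=[C:9]=[NH:7])[OH:8]>>[H]/[N:7]=[C:9]([C:1](=O)O)/[C-:5]=[O+:8]/[H]` the bond C1-C9 has to be made and the bond C1-C5 broken. In this step, as in every member of its class, a carbon-carbon bond forms, a carbon-carbon bond breaks, a carbon-oxygen single bond becomes a double bond and a carbon-carbon double bond becomes a single bond; the members are steps that start from one molecule, all from a public data set and recomputed here. The class takes in which changing bonds share an atom and leaves out all else in a structure; in size the members go up to 10 non-hydrogen atoms. The reactant is a ketenimine: in its chain of three atoms, C5 is double-bonded to C9, C9 is double-bonded to N7, and N7 carries one hydrogen. C9 carries no hydrogen and no further group. C5 has two substituents: the hydroxy group, with oxygen O8, and the carboxylic acid group, whose carbon is C1. C1 is the atom common to C1-C9 and C1-C5, and C5-C9 joins the other two ends of these bonds. At the saddle point C1, C5 and C9 form a ring of three atoms, and N7 and O8 lie outside it. In the same step C5-C9 drops to a single bond and C5-O8 rises to a double bond. In the product C9 bears the carboxylic acid group through the new bond. C5, bonded to C9 and O8 alone, carries a formal negative charge, and O8, with its hydrogen, carries a formal positive charge. Measured from the minimum at the reactant end of the path, the two barriers share one level, B3LYP-D3(BJ)/def2-SVP in the gas phase, which also gave geometries and harmonic frequencies; in this class one molecule passes through the saddle point. The energy that vibrations keep at absolute zero, the zero-point energy, differs between starting point and saddle point: that difference is added to the electronic barrier. This step's barrier: 60.2 kcal/mol in electronic energy, 58.9 kcal/mol with zero-point energy; the correction is -1.3 kcal/mol. In the 65 steps counted for this class the median correction is -1.9 kcal/mol, four in five from -2.5 kcal/mol to -1.4 kcal/mol; this step's correction lies over that range. With only the electronic barrier of a further step in hand: take off 1.9 kcal/mol, keep 0.6 kcal/mol as margin; at least four of five counted steps lay inside. The rule's answer for this step is 58.3 kcal/mol, the calculated barrier 58.9 kcal/mol; they part by 0.6 kcal/mol: inside the margin; the margin is the greater distance from the median to an end of the range, so a step past the end nearer the median may still fall inside it.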